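`CC[C:8]#[N+:9][O-:3].CN(C)C(=O)[C:2]#[N:6]`

Start with the groups, as you would at the board. An ethyl group sits on C8, and the carbonyl carbon of a dimethylamide group sits on C2. You have the whole reaction in front of you: `CC[C:8]#[N+:9][O-:3].CN(C)C(=O)[C:2]#[N:6]>>CC[c:8]1[n:9][o:3][c:2](C(=O)N(C)C)[n:6]1`. The step drawn here, read from left to right, is a 1,3-dipolar cycloaddition of a nitrile oxide to a cyano group.

What is each molecule? On the left, the nitrile oxide `CC[C:8]#[N+:9][O-:3]` has C8 triply bonded to N9, which bears a positive formal charge, and N9 is bonded to O3, which bears a negative one. Its partner `CN(C)C(=O)[C:2]#[N:6]` holds the cyano group: C2 is triply bonded to N6, and the dimethylamide nitrogen carries two methyl groups. On the right stands one molecule, `CC[c:8]1[n:9][o:3][c:2](C(=O)N(C)C)[n:6]1`, with no formal charges. What is new on that side? C8-N6 forms, and O3-C2 forms. Which bonds are gone? None is gone as drawn: C8-N9 and N6-C2, triple on the left, are ring bonds on the right. How large is the ring? It has five atoms, in the order O3, N9, C8, N6, C2.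

Each reaction energy is taken between the separate, relaxed molecules of the two sides; one set of geometries, optimised at B3LYP-D3(BJ)/def2-SVP, serves both levels; electronic energies in the gas phase are used throughout. This step's reaction energy reads -54.7 kcal/mol at B3LYP-D3(BJ)/def2-SVP and -58.2 kcal/mol at ωB97M-V/def2-TZVP; that is a shift of -3.5 kcal/mol. Among the 67 steps counted for this class, the shift has a median of -4.7 kcal/mol, eight of ten from -5.3 kcal/mol to -3.6 kcal/mol; this step, not one of those counted, lies over that span. For a further step of this class, take 4.7 kcal/mol off its reaction energy at B3LYP-D3(BJ)/def2-SVP to estimate the one at ωB97M-V/def2-TZVP; 1.1 kcal/mol is the margin, that span's farthest reach from its median; the margin is on the shift between the two levels alone, not on how accurate either level is. Applied to this step, the rule turns -54.7 kcal/mol into -59.4 kcal/mol (less 4.7 kcal/mol), against -58.2 kcal/mol at ωB97M-V/def2-TZVP, 1.2 kcal/mol away, outside the margin; if the 4.7 kcal/mol is left out, the gap comes to 3.5 kcal/mol.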